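One bond has to form and one has to break in `Clc1ccccc1/[CH:4]=[CH:7]/[CH2:8][N:9]=[N+:5]=[N-:2]>>Clc1ccccc1[C@H:4]([N:2]=[N+:5]=[N-:9])[CH:7]=[CH2:8]`: N2-C4 forms and N9-C8 breaks. In the reactant, N9 is the azide nitrogen attached to the methylene carbon C8, N5 is the central nitrogen and N2 is the terminal nitrogen. C4 carries the chlorophenyl ring and is joined to C7 by a double bond. In the product, C4 still carries that ring and now also holds the azide group through N2, while C7 and C8 make up the vinyl group. The azide chain keeps its three nitrogens in the same sequence but is bound through its opposite end. Within the carbon chain, C7-C4 drops to a single bond and C8-C7 rises to a double bond. The step drawn here, read from left to right, is a [3,3]-sigmatropic shift of an allylic azide (Winstein rearrangement).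

How high is the saddle point between these two structures? Does one number describe it, or does the figure move with the kind of energy and with the level of theory? Unless something else is named, an energy here is an electronic energy at ωB97M-V/def2-TZVP on geometries from B3LYP-D3(BJ)/def2-SVP in the gas phase, and a barrier is counted from the reactant at its lowest located minimum. The calculation finds a 28.1 kcal/mol barrier in electronic energy above the reactant at its lowest located minimum at ωB97M-V/def2-TZVP//B3LYP-D3(BJ)/def2-SVP in the gas phase.

The same saddle point carries a 26.7 kcal/mol barrier in electronic energy with zero-point energy above the reactant at its lowest located minimum at ωB97M-V/def2-TZVP//B3LYP-D3(BJ)/def2-SVP in the gas phase. Going from electronic energy to electronic energy with zero-point energy at B3LYP-D3(BJ)/def2-SVP in the gas phase lowers the barrier, counted from the reactant at its lowest located minimum, by 1.4 kcal/mol. As enthalpy, the climb comes out as a 26.3 kcal/mol barrier in enthalpy above the reactant at its lowest located minimum at ωB97M-V/def2-TZVP//B3LYP-D3(BJ)/def2-SVP in the gas phase. Going from electronic energy to enthalpy at B3LYP-D3(BJ)/def2-SVP in the gas phase lowers the barrier, counted from the reactant at its lowest located minimum, by 1.8 kcal/mol. Free energy comes next, with a 27.9 kcal/mol barrier in free energy (harmonic, 1 atm) above the reactant at its lowest located minimum at ωB97M-V/def2-TZVP//B3LYP-D3(BJ)/def2-SVP in the gas phase. The low modes receive their own treatment in a 27.4 kcal/mol barrier in free energy (low modes after Grimme, 1 atm) above the reactant at its lowest located minimum at ωB97M-V/def2-TZVP//B3LYP-D3(BJ)/def2-SVP in the gas phase. The standard state of a free energy for a dissolved species is the reference concentration at which that species is counted, in place of the reference pressure used for a gas. On that reference the step shows a 27.9 kcal/mol barrier in free energy (harmonic, 1 M) above the reactant at its lowest located minimum at ωB97M-V/def2-TZVP//B3LYP-D3(BJ)/def2-SVP in the gas phase. The low-mode treatment on the same reference gives a 27.4 kcal/mol barrier in free energy (low modes after Grimme, 1 M) above the reactant at its lowest located minimum at ωB97M-V/def2-TZVP//B3LYP-D3(BJ)/def2-SVP in the gas phase.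

Now the geometries stay fixed and the electronic energy is evaluated with other methods. With the saddle point and the minima on both sides kept as optimised at B3LYP-D3(BJ)/def2-SVP, the barrier in electronic energy above the reactant at its lowest located minimum in the gas phase comes to 25.3 kcal/mol at B3LYP-D3(BJ)/def2-SVP, 29.2 kcal/mol at M06-2X/def2-TZVP, 32.3 kcal/mol at ωB97X-D/def2-SVP, 30.1 kcal/mol at ωB97X-D/def2-TZVP and 28.1 kcal/mol at ωB97M-V/def2-TZVP. How far do these values stand from the level that produced the geometries? Set against B3LYP-D3(BJ)/def2-SVP, M06-2X/def2-TZVP//B3LYP-D3(BJ)/def2-SVP raises the barrier, counted from the reactant at its lowest located minimum, by 3.9 kcal/mol, both in electronic energy in the gas phase. Another functional appears with two basis sets. Set against B3LYP-D3(BJ)/def2-SVP, ωB97X-D/def2-SVP//B3LYP-D3(BJ)/def2-SVP raises the barrier, counted from the reactant at its lowest located minimum, by 7.0 kcal/mol, both in electronic energy in the gas phase. Set against B3LYP-D3(BJ)/def2-SVP, ωB97X-D/def2-TZVP//B3LYP-D3(BJ)/def2-SVP raises the barrier, counted from the reactant at its lowest located minimum, by 4.8 kcal/mol, both in electronic energy in the gas phase.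

Where does the step lead? The path shows a reaction energy in electronic energy between the minima at the two ends of the path at B3LYP-D3(BJ)/def2-SVP in the gas phase that comes to 3.5 kcal/mol. The path also shows a reaction energy in electronic energy between the minima at the two ends of the path at ωB97M-V/def2-TZVP//B3LYP-D3(BJ)/def2-SVP in the gas phase that comes to 1.8 kcal/mol.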